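`CC(C)(C)[C@@H:9]([CH:1]=[CH2:8])[O:5][C:7]#[N:6]`

N6-C8 forms and O5-C9 breaks: one new bond between nitrogen and carbon, and one lost between oxygen and carbon. Around these two, C7-O5 rises to a double bond, C9-C1 rises to a double bond and C1-C8 drops to a single bond; N6-C7 is a triple bond in the reactant and a double bond in the product.

The reactant, `[CH2:8]=[CH:1][C@@H:9]([O:5][C:7]#[N:6])C(C)(C)C`, contains a chain of three carbons: C9, C1 and C8. C8 is a methylene end, joined by a double bond to C1, which bears one hydrogen. C9 is the stereocentre of the molecule and carries four different groups: a hydrogen, a tert-butyl group, C1 and O5. O5 links C9 to C7, the carbon of a cyano group whose nitrogen is N6. The cyano group therefore stands on oxygen, and N6 is the open end of the molecule. Apart from hydrogens, the tert-butyl group is the one substituent on the reacting atoms, and it stands on C9. Those reacting atoms are O5, C7, N6, C8, C1 and C9, and at the transition state they form a ring of six atoms.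

The product, `CC(C)(C)/[CH:9]=[CH:1]\[CH2:8][N:6]=[C:7]=[O:5]`, is an isomer of the reactant. In it, C8 is a methylene group between C1 and N6, and C7 is the central carbon of an isocyanate group, doubly bonded to N6 and to O5. The tert-butyl group is still on C9, which bears one hydrogen and is now a doubly bonded carbon, so the stereocentre of the reactant is gone. The double bond of the chain is drawn in the (Z) form, with the tert-butyl group and C8 on the same side.

For this reaction's class there is a card, counted over 48 reactions that we computed ourselves; as drawn, each is a [3,3]-sigmatropic rearrangement of an allylic cyanate or thiocyanate to an isocyanate or isothiocyanate, and each has a path that joins its two ends; all of them are computed here along the path that forms the new stereogenic double bond in the (Z) form, and start from an allyl cyanate or allyl thiocyanate. At ωB97M-V/def2-TZVP//B3LYP-D3(BJ)/def2-SVP in the gas phase, all energies are electronic; a barrier counts from the minimum at the reactant end of the path. The card's barriers have a median of 17.6 kcal/mol; eight of ten lie between 14.2 kcal/mol and 19.8 kcal/mol. How far such an estimate carries, the members show: left out in turn and given the median of the others, they are missed by 2.0 kcal/mol on the mean; for 67% of them the estimate lies within two kcal/mol. The card's estimate for this reaction, made without it, comes to 17.6 kcal/mol. Calculated, the barrier is 20.0 kcal/mol. That lies over the upper end of the span of the card's middle eight tenths. At 2.4 kcal/mol too low, the estimate's miss is about as large as the card's mean error of 2.0 kcal/mol. At the saddle point, N6-C8: between 2.40 Å and 2.65 Å in eight of ten of the card's reactions, 2.56 Å by the card's estimate, 2.43 Å in the calculation; O5-C9: between 1.97 Å and 2.13 Å in eight of ten of the card's reactions, 2.04 Å by the card's estimate, 2.08 Å in the calculation. By how far its bonds have changed, this is a central transition state.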